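Here is today's step, class: `C([N:7](Cc1ccccc1)[C@@H](c1c(cccc1)F)[C@@H](Oc1ccccc1)CO)CC[CH2:3][Br:9]>>c1ccccc1C[N+:7]1([CH2:3]CCC1)[C@H]([C@@H](Oc1ccccc1)CO)c1ccccc1F.[Br-:9]`.

The forecaster thought first of charge. It reasoned that a neutral molecule would turn into a separating cation and anion with little outside help. Such a change should be costly, the forecaster argued. And what would that do to the transition state? The forecaster expected the carbon-bromine bond to be well stretched there and the new nitrogen-carbon bond to be fairly advanced.

What might bring the barrier down? The forecaster reasoned that the tether would hold the nitrogen near C3 and that bromide would be a good leaving group. The forecaster thought the large aryl rings could stabilise the developing charges. And what might push the barrier up? The forecaster reasoned that the closing ring could not line up nitrogen, carbon and bromine perfectly. The forecaster judged that the benzyl group and the fluorophenyl-bearing carbon would withdraw slightly from the nitrogen. The forecaster concluded that these effects could be balanced into one barrier and two lengths.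

Now look at the drawing yourself. N7 carries a benzyl group and a four-carbon chain whose terminal carbon C3 bears Br9. The product holds a five-membered ring with a positively charged nitrogen.

In kind, the step is a ring closure in which an amine displaces bromide from its own chain.

Now to the calculation. Both energies and geometries stem from OrbMol v2 (a neural network potential). Values are gas-phase electronic energy, counted from the reactant-side minimum, if nothing else is said.

What is the barrier, then? The computation finds a barrier of 26.9 kcal/mol. The blind forecast of 23.0 kcal/mol for the barrier ended up 3.9 kcal/mol too low. The path was followed from one starting conformer.

What about the energy of the whole step? Next comes a reaction energy of -5.8 kcal/mol, between the two end minima, the products staying together as an ion pair.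

Now you can turn to the bonds themselves. The bond orders are Wiberg values, computed with GFN2-xTB. Take the bond that breaks, C3-Br9. The computed structure shows a C3-Br9 distance of 1.95 Å at the path's reactant end. Next come a C3-Br9 bond order of 0.58 at the saddle point and a C3-Br9 distance of 2.45 Å at the transition state. The guess of 2.60 Å for C3-Br9 lay 0.15 Å too long.

And the new bond, N7-C3? The computation shows N7-C3 at 1.51 Å at the path's end. Against that you find an N7-C3 bond order of 0.31 at the transition state and an N7-C3 distance of 2.05 Å at the transition state. The guess of 2.05 Å for N7-C3 turned out right to the printed digit. The potential was built to copy ωB97M-V with def2-TZVPD.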